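`[CH:5]#[N+:2][NH-:6].CC/[CH:8]=[CH:1]\C>>CC[C@H:8]1[CH:5]=[N:2][NH:6][C@H:1]1C`

`[CH:5]#[N+:2][NH-:6].C/[CH:1]=[CH:8]\C#N>>C[C@@H:1]1[NH:6][N:2]=[CH:5][C@@H:8]1C#N`

Taken from left to right as drawn, the one reaction is a 1,3-dipolar cycloaddition of a nitrile imine to an alkene and so is the other.

Both left-hand sides hold the same nitrile imine, a chain of C5, N2 and N6 with a positive formal charge on N2 and a negative one on N6, and in both the alkene has its double bond between C1 and C8, with a methyl group on C1. The right-hand side of each reaction is a five-membered ring of C8, C5, N2, N6 and C1, with no formal charges. Two bonds are new there: C5-C8 and N6-C1. C8-C1 drops to a single bond, and C5-N2, drawn triple on the left, is drawn double on the right; no connection between atoms is gone. The one changed group stands on C8: an ethyl group in the ethyl member, a cyano group in the cyano member. On both sides it sits directly on an atom whose bonds change: an alkene carbon on the left, and on the right the ring carbon bonded to C5 and C1.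

Reaction energies are ranked with their signs, the more negative being the lower, and not ranked at 1.0 kcal/mol or less apart; one definition serves both members: right-hand side less left-hand side, taken between the separate, relaxed molecules of the two sides; the reaction energies compared come from the single level B3LYP-D3(BJ)/def2-SVP, for the gas phase; structures are not part of the comparison: reactants and products are those of B3LYP-D3(BJ)/def2-SVP, and so are the harmonic frequencies; in the zero-point-corrected energy each molecule's electronic energy is raised by the zero-point energy of its harmonic vibrations.

The reaction energies in electronic energy are -62.5 kcal/mol (the ethyl member) and -58.0 kcal/mol (the cyano member), so that the ethyl member lies 4.5 kcal/mol lower.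

In the zero-point-corrected energy, -56.1 kcal/mol is computed as the reaction energy of the ethyl member, -51.9 kcal/mol as that of the cyano member: the ethyl member is lower in reaction energy by 4.2 kcal/mol.

On paper, the cyano member's reaction forwards and the ethyl member's backwards add up to an exchange, whose energy is the cyano member's reaction energy less the ethyl member's.

From electronic energy to the zero-point-corrected energy, +6.4 kcal/mol is the shift of the ethyl member's reaction energy and +6.1 kcal/mol that of the cyano member's; the difference between the two changes by 0.3 kcal/mol, from +4.5 kcal/mol to +4.2 kcal/mol.

For this class the count runs over 149 pairs, which draw on 178 reactions: a reaction energy shifts by 5.7 kcal/mol in the median, a difference by 0.3 kcal/mol (sizes only); eight in ten differences change by 0.5 kcal/mol at most; a lower member can be named in electronic energy in 101 pairs: in the zero-point-corrected energy the same member is lower in 97, the other in none, and the call is too close in 4; this pair is part of that count.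

Looking ahead to the next pair of this class, take the difference as it stands in electronic energy and use that value in the zero-point-corrected energy: eight pairs out of ten stay within 0.5 kcal/mol; the ranking is kept in 97 of 101 ranked pairs; one reaction energy alone shifts by 5.7 kcal/mol in the median, at least double the 0.3 kcal/mol of a difference; agreement between the two settings is counted; the accuracy of the harmonic treatment is a separate matter.

Carried over unchanged, this pair's difference would be off by 0.3 kcal/mol, within the 0.5 kcal/mol allowed; the ethyl member stays the lower member, in electronic energy and in the zero-point-corrected energy.

How often such an estimate holds was counted on some computed cases of the class; for further cases it may hold less often.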